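`C/C(=[C-:1]\N)[NH+:4](C)[CH3:8]`

Student: How large is the gap between the two barriers computed for this step, and what do I allow for on a next step of its class?

Tutor: Start with the drawing. C1 is an alkene carbon with a formal negative charge and an amino group, and its neighbour across the double bond carries a methyl group and N4. N4 is a positively charged nitrogen with one hydrogen, one methyl group and the methyl carbon C8: `C/C(=[C-:1]\N)[NH+:4](C)[CH3:8]>>C/C(=[C:1](\N)[CH3:8])[NH:4]C`. In this step a carbon-carbon bond forms and a carbon-nitrogen bond breaks; the steps of its class, steps that start from one molecule, taken from a public data set and computed anew, all share this pattern of bonds between the same elements. The sorting looks at the changing bonds and at which of them share an atom, at nothing beyond in the molecule; the members hold up to 10 non-hydrogen atoms.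

The reactant is an open chain built on two alkene carbons, and its two formal charges cancel, so the molecule is neutral overall. The negative charge stands on a carbon that bears no hydrogen. C8 has three hydrogens, and its one bond to a heavy atom is C8-N4. N4 and C1 are both joined to the same alkene carbon, so the two reacting ends lie one atom apart. In this step C8-N4 breaks and C8-C1 forms, and the methyl group C8 passes from nitrogen to carbon across that alkene carbon. The product is a neutral tetrasubstituted alkene: C1 now bears the amino group and the methyl group C8, and N4, its formal charge gone, is an amine nitrogen bearing one hydrogen and one methyl group.

Both barriers are electronic energies in the gas phase, counted from the minimum at the reactant end of the path, on geometries from B3LYP-D3(BJ)/def2-SVP. At B3LYP-D3(BJ)/def2-SVP this step's barrier is 34.9 kcal/mol, at ωB97M-V/def2-TZVP 40.9 kcal/mol: a move by +6.0 kcal/mol. In its class, 155 steps computed alike, the same change comes to +0.3 kcal/mol in the median and to between -5.1 kcal/mol and +6.3 kcal/mol in eight of ten: this step lies inside that span. A small median move, +0.3 kcal/mol: the allowance is what to mind; take the barrier at B3LYP-D3(BJ)/def2-SVP of a next step computed alike and add the median of its class; the barrier at ωB97M-V/def2-TZVP should lie within 6.0 kcal/mol of that: eight of ten or more of the counted steps lay inside. Taken as it is, this step's barrier at B3LYP-D3(BJ)/def2-SVP misses the one at ωB97M-V/def2-TZVP by 6.0 kcal/mol; the class's median added gives a sum of 35.2 kcal/mol, 5.7 kcal/mol away: within the allowance. The 155 steps counted include this step.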